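`c1ccc2[nH]c(Cc3ccc[c:9]c3OC[CH:1]=[CH2:4])nc2c1`

How close do C9 and C1 stand at the transition state of the step `c1ccc2[nH]c(Cc3ccc[c:9]c3OC[CH:1]=[CH2:4])nc2c1>>c1ccc2[nH]c(Cc3ccc[c:9]4c3OC[C@@H:1]4[CH2:4])nc2c1`, and what does the closure cost?

The change drawn is a closure of a five-membered ring by an aryl radical at an allyl group.

The answer begins with the drawn structures. In the reactant, C9 is the ring carbon with the unpaired electron. Its neighbour in the ring carries the oxygen, and that oxygen carries a methylene group joined to C1. C1 is double-bonded to C4, the terminal methylene carbon of the allyl group. The other neighbour of the oxygen-bearing carbon carries a methylene group linked to the benzimidazole, which stands apart from the reacting atoms. One bond forms, C1-C9, and none breaks as drawn. C4-C1 turns into a single bond, and in the product the unpaired electron stands on C4, in a methylene group outside the new ring.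

Two questions concern the geometry. How far apart are C1 and C9 at the transition state, and what has happened to C4-C1 there? The transition state shows a C1-C9 separation of 2.30 Å in the transition state, with C4-C1 of length 1.34 Å in the transition state. The flanking structures show a C4-C1 separation of 1.32 Å in the path's first minimum and a C4-C1 distance of 1.48 Å in the path's last minimum. The closed ring shows a C1-C9 separation of 1.52 Å at the product end.

Now the cost of the closure. For the energies, the zero is the minimum at the start of the path, with gas-phase electronic energy. A neural network potential named OrbMol v2 yielded energies and coordinates. The calculation gives this ring closure a barrier of 2.8 kcal/mol. Where does the step finish? The closure has a -33.9 kcal/mol reaction energy, from start to end of the path. One initial conformer underlies the barrier. The potential was built to copy ωB97M-V in def2-TZVPD.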